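Question: for the addition of `N#C/[CH:5]=[CH:1]/C#N` to `[CH2:6]=[CH:9]/[CH:7]=[CH:8]/OC(C)=O`, how does the computed barrier depend on the level at which the energy is evaluated?

Two bonds have to be made and none is broken outright. C6-C5 forms, joining the methylene end of the four-carbon chain to one alkene carbon of the dinitrile. C8-C1 forms, joining the carbon that bears the acetoxy group to the other alkene carbon. Within the chain, C6-C9 drops to a single bond, C7-C8 drops to a single bond, and C9-C7 rises to a double bond. C5-C1 drops to a single bond. With labels, the whole change is `CC(=O)O/[CH:8]=[CH:7]/[CH:9]=[CH2:6].N#C/[CH:5]=[CH:1]/C#N>>CC(=O)O[C@@H:8]1[CH:7]=[CH:9][CH2:6][C@@H:5](C#N)[C@@H:1]1C#N`, and the product `CC(=O)O[C@@H:8]1[CH:7]=[CH:9][CH2:6][C@@H:5](C#N)[C@@H:1]1C#N` is a cyclohexene that carries the acetoxy group and both cyano groups on neighbouring ring carbons. At the saddle point the reacting atoms C1, C5, C6, C9, C7 and C8 form a ring of six atoms.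

The saddle point and the minima on both sides were optimised once, and the other levels are single points on those geometries. As for conventions, the level is B3LYP-D3(BJ)/def2-SVP in the gas phase and the energies are given in electronic energy, unless something else is named; a barrier is counted from the separated molecules.

What is open is this. What does going from the level of the geometries to each of the two other levels do to the barrier, and by how much? How high is the barrier at each of the three?

The shifts come before the barriers. For the one single-point level, in electronic energy in the gas phase, the change from B3LYP-D3(BJ)/def2-SVP to ωB97M-V/def2-TZVP//B3LYP-D3(BJ)/def2-SVP raises the barrier, counted from the separated molecules, by 5.8 kcal/mol. For the other, in electronic energy in the gas phase, the change from B3LYP-D3(BJ)/def2-SVP to ωB97X-D/def2-TZVP//B3LYP-D3(BJ)/def2-SVP raises the barrier, counted from the separated molecules, by 7.3 kcal/mol.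

Now the barriers themselves, in the same order of levels: on the geometries optimised at B3LYP-D3(BJ)/def2-SVP, the saddle point's and those of the minima on both sides, the barrier in electronic energy above the separated molecules in the gas phase comes to 8.1 kcal/mol at B3LYP-D3(BJ)/def2-SVP, 13.9 kcal/mol at ωB97M-V/def2-TZVP and 15.4 kcal/mol at ωB97X-D/def2-TZVP.

The reaction energies are a separate matter. The calculation gives a reaction energy of -43.1 kcal/mol in electronic energy between the separate, relaxed molecules of the two sides at B3LYP-D3(BJ)/def2-SVP in the gas phase. The single points on the same geometries yield a reaction energy of -48.1 kcal/mol in electronic energy between the separate, relaxed molecules of the two sides at ωB97M-V/def2-TZVP//B3LYP-D3(BJ)/def2-SVP in the gas phase. The remaining level has a reaction energy of -45.2 kcal/mol in electronic energy between the separate, relaxed molecules of the two sides at ωB97X-D/def2-TZVP//B3LYP-D3(BJ)/def2-SVP in the gas phase.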